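`c1ccc(CS[C:4]([O:3][CH2:9][CH:1]=[CH2:7])=[S:5])cc1>>c1ccc(CS[C:4](=[O:3])[S:5][CH2:7][CH:1]=[CH2:9])cc1`

`Brc1ccc(S[C:4]([O:3][CH2:9][CH:1]=[CH2:7])=[S:5])cc1>>Brc1ccc(S[C:4](=[O:3])[S:5][CH2:7][CH:1]=[CH2:9])cc1`

Taken from left to right as drawn, each of the two reactions is a [3,3] rearrangement of an O-allylic thiono compound to the S-allylic thiolo compound, drawn as one step.

One thing separates the two reactions: the group on the unlabelled sulfur. In the benzyl member, that sulfur bears a methylene that links it to a plain phenyl ring. In the 4-bromophenyl member, the sulfur is bonded straight to a ring carbon, and bromine stands on the ring carbon opposite.

On the left-hand side of each reaction stands the compound with the allyl chain held on O3 through C9, with C4 bonded to O3, S5 and the unlabelled sulfur. On the right-hand side stands its isomer, with the chain held on S5 through C7, the other end of the chain. Both members make the same changes. S5-C7 is the new bond, and O3-C9 breaks. C4-O3 rises to a double bond, as does C9-C1. S5-C4 drops to a single bond, as does C1-C7.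

On both sides of both reactions, the changed group sits on the unlabelled sulfur, which is bonded to C4. The group therefore stands one atom away from C4, the nearest atom whose bonds change.

Lower means further towards the negative; at 1.0 kcal/mol or less apart, two reaction energies are too close to call; either member's reaction energy is a difference between the reactant and the product, each at its lowest located minimum: right-hand side less left-hand side; the level B3LYP-D3(BJ)/def2-SVP and electronic energy are common to the four reaction energies; the structures of reactants and products were optimised once, in the gas phase, and both media use them. The reaction energies in the gas phase are -14.1 kcal/mol (the benzyl member) and -12.0 kcal/mol (the 4-bromophenyl member); the two differ by 2.1 kcal/mol, with the benzyl member the lower. In a conductor-like polarizable continuum model of toluene the reaction energy of the benzyl member is -13.6 kcal/mol and that of the 4-bromophenyl member -12.0 kcal/mol: the benzyl member is lower in reaction energy by 1.6 kcal/mol. The difference, the 4-bromophenyl member's reaction energy less the benzyl member's, is itself a reaction energy: that of a formal exchange, the 4-bromophenyl member's reaction run forwards and the benzyl member's run backwards. Between the gas phase and the conductor-like model of toluene the shifts in reaction energy are +0.5 kcal/mol for the benzyl member, 0.0 kcal/mol for the 4-bromophenyl member; the difference reads +2.1 kcal/mol in the gas phase and +1.6 kcal/mol in the conductor-like model of toluene and so changes by 0.5 kcal/mol. The count for this class covers 155 pairs built from 135 reactions: the median shift of a reaction energy is 0.2 kcal/mol in size, the median change of a difference 0.2 kcal/mol; eight in ten differences change by 0.3 kcal/mol or less; a lower member is named in the gas phase in 72 pairs; in the conductor-like model of toluene that member stays lower in 65, gives way in none, and the call is too close in 7; the pairs counted for the class include this pair. For one more pair from the class, estimate the difference in the conductor-like model of toluene by the one in the gas phase; eight times out of ten the two lie within 0.3 kcal/mol; in 65 of the 72 ranked pairs the lower member stays the same; for a single reaction energy the median shift, 0.2 kcal/mol, is not above the 0.2 kcal/mol by which a difference changes; the counts compare one setting with the other and give no verdict on the continuum model. This pair's own difference changes by 0.5 kcal/mol between the two settings, outside the rule's 0.3 kcal/mol; in the gas phase as in the conductor-like model of toluene, the lower reaction energy belongs to the benzyl member.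

How often such an estimate holds was counted on some computed cases of the class; for further cases it may hold less often.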